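Two bonds have to be made in `O=C1CC[N+:9](=[CH2:3])[N-:4]1.C1CC1[N:2]=[CH2:7]>>O=C1CC[N:9]2[CH2:3][N:2](C3CC3)[CH2:7][N:4]12`: C3-N2 and N4-C7. Nothing has to break outright. C3-N9 drops to a single bond. N2-C7 drops to a single bond. As drawn, from left to right, this step is a 1,3-dipolar cycloaddition of an azomethine imine to an imine.

I read the partners next. In the left molecule, C3 is a methylene end on N9. N9 carries the formal plus charge, and N4 beside it carries the formal minus charge. Both nitrogens belong to a ring with the carbonyl carbon. In the right molecule, C7 is a methylene end on N2, and N2 bears the cyclopropyl group. So C3 goes to the imine nitrogen, and N4 goes to the imine carbon.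

The transition state is exo, and I stay with that one saddle point. Now the open questions. How high does it stand? And if one saddle point can be quoted in several kinds of energy, which number do I call the barrier?

I fix a convention before I touch an energy. Unless something else is named, an energy here is an electronic energy at ωB97M-V/def2-TZVP on geometries from B3LYP-D3(BJ)/def2-SVP in the gas phase, and a barrier is counted from the separated molecules. On that footing, the saddle point has a barrier of 11.5 kcal/mol in electronic energy above the separated molecules at ωB97M-V/def2-TZVP//B3LYP-D3(BJ)/def2-SVP in the gas phase.

Now I walk through the kinds of energy, one at a time. Zero-point energy is the vibrational energy that a molecule keeps even at absolute zero. I put it in, and the saddle point carries a barrier of 13.7 kcal/mol in electronic energy with zero-point energy above the separated molecules at ωB97M-V/def2-TZVP//B3LYP-D3(BJ)/def2-SVP in the gas phase. Going from electronic energy to electronic energy with zero-point energy at B3LYP-D3(BJ)/def2-SVP in the gas phase raises the barrier, counted from the separated molecules, by 2.2 kcal/mol.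

Next, the step shows a barrier of 12.9 kcal/mol in enthalpy above the separated molecules at ωB97M-V/def2-TZVP//B3LYP-D3(BJ)/def2-SVP in the gas phase.

One move on, the step carries a barrier of 27.1 kcal/mol in free energy (harmonic, 1 atm) above the separated molecules at ωB97M-V/def2-TZVP//B3LYP-D3(BJ)/def2-SVP in the gas phase. Going from electronic energy to free energy (harmonic, 1 atm) at B3LYP-D3(BJ)/def2-SVP in the gas phase raises the barrier, counted from the separated molecules, by 15.6 kcal/mol.

The treatment of low modes is my next choice. I switch it, and the step has a barrier of 27.3 kcal/mol in free energy (low modes after Grimme, 1 atm) above the separated molecules at ωB97M-V/def2-TZVP//B3LYP-D3(BJ)/def2-SVP in the gas phase.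

The standard state remains. I return to the harmonic treatment and write down a barrier of 25.2 kcal/mol in free energy (harmonic, 1 M) above the separated molecules at ωB97M-V/def2-TZVP//B3LYP-D3(BJ)/def2-SVP in the gas phase. With the low modes treated again, I note a barrier of 25.4 kcal/mol in free energy (low modes after Grimme, 1 M) above the separated molecules at ωB97M-V/def2-TZVP//B3LYP-D3(BJ)/def2-SVP in the gas phase.

Where does the step lead? The path ends with a -25.3 kcal/mol reaction energy in electronic energy between the minima at the two ends of the path at ωB97M-V/def2-TZVP//B3LYP-D3(BJ)/def2-SVP in the gas phase. The calculation also records a -20.6 kcal/mol reaction energy in electronic energy between the minima at the two ends of the path at B3LYP-D3(BJ)/def2-SVP in the gas phase.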